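Reading the drawing first. `C[C:5]#[N+:3][CH2-:8]` has a methyl on C5, and C5 sits at the triple bond to N3. N3 carries the formal plus charge and C8 the formal minus charge, and C8 holds only two hydrogens besides its bond to N3. `CS(=O)(=O)[C:1](C)=[CH2:9]` has its double bond between C1 and C9. C1 bears a methyl and the methylsulfonyl group, while C9 is a bare methylene end. So each partner brings one substituted carbon and one unsubstituted carbon, and that is the whole fork: C5 can meet C1 or C9, and C8 takes the carbon that remains.

Drawn out, one branch is `C[C:5]#[N+:3][CH2-:8].CS(=O)(=O)[C:1](C)=[CH2:9]>>CS(=O)(=O)[C@:1]1(C)[C:5](C)=[N:3][CH2:8][CH2:9]1`, the substituted carbon at substituted carbon path. It forms C5-C1 and C8-C9 and gives `C[C:5]1=[N:3][CH2:8][CH2:9][C@:1]1(C)S(C)(=O)=O`. The substituted carbon at unsubstituted carbon path forms C5-C9 and C8-C1 and gives `C[C:5]1=[N:3][CH2:8][C@:1](C)(S(C)(=O)=O)[CH2:9]1`. The alkene bond C1-C9 drops to a single bond, and C5-N3 drops from a triple to a double bond, on either path. Each product as drawn is a five-membered ring holding one nitrogen.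

From the structures one would expect the sulfonyl group to pull electron density out of the double bond, leaving the alkene as the electrophile. The forecaster reasoned that the empty orbital of the alkene would have its large lobe on C9. It reasoned that C5 would have carbene-like character and a large share of the filled frontier orbital, so C5 should be the best match for the open C9. The small C8 should cope with closing onto C1 far better than C5 with its methyl would. The forecaster expected that the substituted carbon at unsubstituted carbon path would have the lower barrier. It guessed a size as well for the gap between the two barriers.

The setting, unless another is named: electronic energy, ωB97M-V/def2-TZVP//B3LYP-D3(BJ)/def2-SVP, the gas phase, with a barrier measured from the separated molecules. On the ordering of the two paths, the blind forecast that the substituted carbon at unsubstituted carbon path would have the lower barrier does not hold: the barrier in electronic energy above the separated molecules at ωB97M-V/def2-TZVP//B3LYP-D3(BJ)/def2-SVP in the gas phase on the substituted carbon at unsubstituted carbon path, -1.9 kcal/mol, is higher than that on the substituted carbon at substituted carbon path, -3.2 kcal/mol. The blind forecast of 2.5 kcal/mol for the gap by which the substituted carbon at unsubstituted carbon path would lie below the other, both barriers taken in electronic energy above the separated molecules at ωB97M-V/def2-TZVP//B3LYP-D3(BJ)/def2-SVP in the gas phase, came out 3.8 kcal/mol too large. Mind the minus signs in those barriers.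

Now the two paths from their common zero. The barrier in electronic energy above the separated molecules at ωB97M-V/def2-TZVP//B3LYP-D3(BJ)/def2-SVP in the gas phase of the substituted carbon at unsubstituted carbon path lies 1.3 kcal/mol above that of the substituted carbon at substituted carbon path. The substituted carbon at substituted carbon path is favoured over the substituted carbon at unsubstituted carbon path, of the paths computed.

Next, what the two transition states look like, and for that the bonding needs its definitions. Bond orders are Wiberg bond orders in the IAO basis and charges are IAO charges, at B3LYP-D3(BJ)/def2-SVP. How far along is each path when it reaches its saddle point? The transition state is early in both paths. Setting the two paths next to each other, the two paths are about the same in the mean share of their change in bond order that the two forming bonds have made, the charge on C5, the charge on C8 and the synchronicity, all at the transition state.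

What remains to look at are the alkene carbons C1 and C9. For the substituted carbon at substituted carbon path the calculation has -0.24 e on C1 at the transition state of the substituted carbon at substituted carbon path and -0.31 e on C9. Its rival shows -0.27 e on C9 at the transition state of the substituted carbon at unsubstituted carbon path and -0.27 e on C1.

Now the two ring products. The reaction energy in electronic energy between the separate, relaxed molecules of the two sides at ωB97M-V/def2-TZVP//B3LYP-D3(BJ)/def2-SVP in the gas phase on the substituted carbon at substituted carbon path, -80.1 kcal/mol, and that on the substituted carbon at unsubstituted carbon path, -81.1 kcal/mol, are about the same.

One more thing for these notes: the barriers again, this time with the functional used for the geometries. The barrier in electronic energy above the separated molecules at B3LYP-D3(BJ)/def2-SVP in the gas phase on the substituted carbon at unsubstituted carbon path, -7.0 kcal/mol, is higher than that on the substituted carbon at substituted carbon path, -9.0 kcal/mol.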